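Notes on one step, drawn with labels: `CC(=O)/[C:3](=[CH:8]/[C:4](C)=[N:5]/C)[CH3:9]>>CC(=O)[C:3](/[CH:8]=[C:4](/C)[NH:5]C)=[CH2:9]`.

The forecaster thought at once of a hydrogen bridging the two ends of a conjugated chain, running from the methyl carbon C9 through C3, C8 and C4 to N5. The forecaster reasoned that the double bonds would walk one position along that chain as the hydrogen moved.

As drawn, from left to right, this step is a [1,5] sigmatropic shift of hydrogen from a methyl group, cis to the imine carbon and facing the lone pair of nitrogen, to the nitrogen of a 1-azadiene, giving a dienamine.

Reading the drawing for myself: H9 sits on C9 on the left and on N5 on the right. The H9-N5 bond forms and the H9-C9 bond breaks. On the left, C3 is double-bonded to C8 and C4 to N5; on the right, C3 is double-bonded to C9 and C8 to C4. So C9-C3 and C8-C4 rise to double bonds, while C3-C8 and C4-N5 drop to single bonds. The acetyl group stays on C3 throughout.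

The forecaster argued that the step should be demanding, with the carbon-hydrogen bond largely broken and the new nitrogen-hydrogen bond only partly made. It reasoned that the bridging hydrogen would sit nearly in line between two atoms forced closer than their normal contact distance. The forecaster expected the acetyl carbonyl on C3 to help a little by accepting the density that it mistakenly thought would build up there; in the C9-C3-C8 allyl unit, any such density would fall on the end carbons, not the middle one. It also judged the nitrogen end a good hydrogen acceptor. The forecaster concluded with one figure for the barrier. The forecaster expected a roughly symmetric shift of the heavy atoms to give a central transition state. The forecaster reasoned that carbon and the slightly smaller nitrogen would leave H9-C9 a little longer than H9-N5 there, and it guessed a length for each.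

Now the calculation. The path runs in one stage, and the transition state has a single imaginary frequency of 1785i cm-1.

For the energies, the setting, unless another is named: electronic energy, ωB97M-V/def2-TZVP//B3LYP-D3(BJ)/def2-SVP, the gas phase, with a barrier measured from the minimum at the reactant end of the path. The calculation gives a 28.3 kcal/mol barrier at ωB97M-V/def2-TZVP//B3LYP-D3(BJ)/def2-SVP in the gas phase, in electronic energy, above the minimum at the reactant end of the path. The blind forecast of 31.0 kcal/mol for the barrier in electronic energy above the minimum at the reactant end of the path at ωB97M-V/def2-TZVP//B3LYP-D3(BJ)/def2-SVP in the gas phase lies 2.7 kcal/mol over the calculated value. For the whole step there is a 2.8 kcal/mol reaction energy at ωB97M-V/def2-TZVP//B3LYP-D3(BJ)/def2-SVP in the gas phase, in electronic energy, between the minima at the two ends of the path.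

Next, the two distances to the moving hydrogen. On the nitrogen side the optimised structure has an H9-N5 distance of 1.02 Å at the product end of the path. The transition state has an H9-N5 distance of 1.32 Å at the transition state, and the forecast of 1.32 Å for H9-N5 is exactly the calculated value and counts as a hit. On the carbon side the methyl group has an H9-C9 distance of 1.10 Å at the reactant end of the path. The saddle point carries an H9-C9 distance of 1.38 Å at the transition state, and the forecast of 1.40 Å for H9-C9 is 0.02 Å longer than the calculated value and counts as a hit.

The charges are IAO charges and the bond orders are of Wiberg's kind, in the IAO basis, at B3LYP-D3(BJ)/def2-SVP. Along the chain the saddle point shows a C9-C3 bond order of 1.31 at the transition state and a C8-C4 bond order of 1.30. Beside them stand a C3-C8 bond order of 1.45 and a C4-N5 bond order of 1.51.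

Charges, atom by atom: the moving hydrogen carries 0.15 e on H9 at the reactant end of the path and 0.21 e on H9 at the transition state. For the carbon it leaves, the values are -0.40 e on C9 at the reactant end of the path and -0.44 e on C9 at the transition state. For the nitrogen it reaches, they are -0.28 e on N5 at the reactant end of the path and -0.26 e on N5 at the transition state.

How far have the two bonds to H9 come? The saddle point has an H9-N5 bond order of 0.44 and an H9-C9 bond order of 0.45. H9-N5 has made 49% of its change in bond order, and H9-C9 has made 53% of its change in bond order. In the motion itself, H9-N5 makes up 53% of the stretching of the two forming and breaking bonds in the imaginary mode, and H9-C9 makes up 47% of the stretching of the two forming and breaking bonds in the imaginary mode. The two forming and breaking bonds have made 51% of their change in bond order on average at the transition state. As to the look of the saddle point, the blind forecast that the transition state would be central holds: the transition state is central.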